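The reactant `O=[C:2]1[O:4][CH2:7][O:1][CH2:3]1` is a five-membered ring in which a lactone carbonyl carbon, C2, is bonded on one side to the ring oxygen O4 and on the other to C3, a methylene carbon that carries H3 and is itself bonded to the ether oxygen O1. Between the two ring oxygens stands the methylene carbon C7, so that C7 has an oxygen on either side. The products are `[O:4]=[CH2:7]` and `O=[CH:2][CH:3]=[O:1]`. Reading one set of drawings against the other gives the bookkeeping of the step. O1-C7 breaks and C2-O4 breaks, which releases the unit made of O4 and C7. In the drawn structures C7-O4 rises to a double bond, and C3-O1 rises to a double bond as well. The hydrogen changes its place between neighbouring carbons: C3-H3 breaks and C2-H3 forms, which leaves C2 as an aldehyde carbon beside the new carbonyl group at C3. At the saddle point the reacting atoms form a ring of six atoms.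

Three bonds are given up and only one new bond is made, the remainder being returned through the two carbonyl groups. How high is the barrier of such a step, and how does the number depend on the level at which it is evaluated? What the present case can show is limited to four levels applied to a single saddle point and its two adjoining minima. The convention comes first: the level is B3LYP-D3(BJ)/def2-SVP in the gas phase and the energies are given in electronic energy, unless something else is named; a barrier is counted from the minimum at the reactant end of the path. The structures were optimised at that level alone, and every other level enters as a single-point energy on them.

For the whole set, keeping the structures of the saddle point and of the minima on both sides as B3LYP-D3(BJ)/def2-SVP gave them, the barrier in electronic energy above the minimum at the reactant end of the path in the gas phase is 72.6 kcal/mol at B3LYP-D3(BJ)/def2-SVP, 72.7 kcal/mol at B3LYP/def2-SVP, 76.9 kcal/mol at M06-2X/def2-TZVP and 74.7 kcal/mol at ωB97M-V/def2-TZVP. The pair of levels that differ only in the dispersion correction is taken before the others: at B3LYP-D3(BJ)/def2-SVP, in electronic energy, the D3(BJ) dispersion term moves the barrier, counted from the minimum at the reactant end of the path, by 0.0 kcal/mol, which counts as about the same. Next comes the first of the two levels with the triple-zeta basis set, where in electronic energy in the gas phase, the change from B3LYP-D3(BJ)/def2-SVP to M06-2X/def2-TZVP//B3LYP-D3(BJ)/def2-SVP raises the barrier, counted from the minimum at the reactant end of the path, by 4.3 kcal/mol. For the remaining level, in electronic energy in the gas phase, the change from B3LYP-D3(BJ)/def2-SVP to ωB97M-V/def2-TZVP//B3LYP-D3(BJ)/def2-SVP raises the barrier, counted from the minimum at the reactant end of the path, by 2.0 kcal/mol.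

What of the energy balance between the two ends of the path? The geometry's own level yields a reaction energy in electronic energy between the minima at the two ends of the path at B3LYP-D3(BJ)/def2-SVP in the gas phase that comes to 34.3 kcal/mol. Leaving out the dispersion term yields a reaction energy in electronic energy between the minima at the two ends of the path at B3LYP/def2-SVP//B3LYP-D3(BJ)/def2-SVP in the gas phase that comes to 34.0 kcal/mol. The third level returns a reaction energy in electronic energy between the minima at the two ends of the path at M06-2X/def2-TZVP//B3LYP-D3(BJ)/def2-SVP in the gas phase that comes to 39.7 kcal/mol. The fourth level provides a reaction energy in electronic energy between the minima at the two ends of the path at ωB97M-V/def2-TZVP//B3LYP-D3(BJ)/def2-SVP in the gas phase that comes to 37.3 kcal/mol.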